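Look at the reactant and at what sits on its ring atoms as you read this reaction: `CCOC(=O)[C:9]1=[C:10](C)[C:5](=[O:4])[C:8](=[O:6])[O:1]1>>CCOC(=O)[C:9]([C:10](C)=[C:5]=[O:4])=[O:1].[C-:8]#[O+:6]`. The step drawn here, read from left to right, is a loss of carbon monoxide from a furan-2,3-dione to an alpha-oxoketene.

What do you see in the reactant? A five-membered ring of four carbons and one oxygen: C9, C10, C5, C8 and O1, in that order around the ring. C9 carries the ethyl ester group, C10 carries a methyl group, and a double bond joins these two carbons. C5 and C8 are bonded to each other, and each bears a doubly bonded oxygen: O4 on C5, O6 on C8. O1 links C8 back to C9, and C8 has no neighbours beyond C5, O1 and O6.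

Which bonds must change? Two ring bonds break, O1-C8 and C8-C5, and these are the two bonds that hold C8 in the ring. C8 departs with O6 as carbon monoxide, and C8-O6 rises to a triple bond. What becomes of the open chain that remains? Its atoms stay joined in the sequence O1, C9, C10, C5, O4. O1-C9 rises to a double bond, making C9 a ketone carbon that bears the ester group. C10-C9 drops to a single bond, and C5-C10 rises to a double bond, which gives the ketene unit, with the methyl group on C10 and O4 on C5. Does a bond form between atoms that were apart? No: every bond in the two products joins atoms already bonded in the reactant. One molecule goes in and two come out. The ester group and the methyl group keep all their bonds as drawn.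

Barriers from the reactant at its lowest located minimum, in electronic energy, in the gas phase, on geometries optimised at B3LYP-D3(BJ)/def2-SVP. This step's barrier reads 33.7 kcal/mol at B3LYP/def2-SVP and 33.1 kcal/mol at B3LYP-D3(BJ)/def2-SVP, a move by -0.6 kcal/mol. In its class, 219 steps computed alike, the same change comes to -0.5 kcal/mol in the median and to between -1.0 kcal/mol and -0.2 kcal/mol in eight of ten: this step lies inside that span. The class's median move, -0.5 kcal/mol, is small: what counts on a next step of this class computed alike is the allowance: the barrier at B3LYP/def2-SVP with the median added came within 0.5 kcal/mol of the barrier at B3LYP-D3(BJ)/def2-SVP in eight of ten or more of these steps. For this step too the sum came within the allowance: 33.2 kcal/mol, 0.1 kcal/mol from its barrier at B3LYP-D3(BJ)/def2-SVP.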